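`COC/[CH:3]=[S+:1]/[O-:5].C[C:2]#[C:8]c1ccoc1`

What sits on the reacting atoms, and how much can be read from the drawing alone? The alkyne `C[C:2]#[C:8]c1ccoc1` is common to all four members: C2 bears a methyl group and C8 bears the furan ring. Its partner is a sulfine, with C3 double-bonded to S1 and O5 attached to sulfur, drawn with a positive charge on S1 and a negative charge on O5. In every member C3-C8 and O5-C2 form, C3-S1 drops to a single bond and C8-C2 drops to a double bond. At the transition state the reacting atoms form a ring of five atoms.

What differs? Only the group on C3, and C3 is itself one of the atoms taking a new bond. The four partners are `COC/[CH:3]=[S+:1]/[O-:5]`, methoxymethyl; `[O-:5]/[S+:1]=[CH:3]/C1CC1`, cyclopropyl; `N#CC/[CH:3]=[S+:1]/[O-:5]`, cyanomethyl; and `C/[CH:3]=[S+:1]/[O-:5]`, methyl. Methyl and cyclopropyl hold carbon and hydrogen alone. Methoxymethyl and cyanomethyl both put a methylene on C3, and that methylene carries a methoxy group or a cyano group.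

What should such a group do to the barrier? The forecaster reasoned that the furan ring would let C8 carry positive character and that O5 would reach for C2 as a nucleophile. The forecaster concluded that the sulfine would act as the electron-rich partner. Donation at C3 should then lower the barrier and withdrawal should raise it, and a larger group should add to it. Methyl should give the lowest barrier as the smallest group and a mild donor. Cyclopropyl should stand a little above it, and the forecaster argued that its conjugation with the sulfine would be partly lost in the bending of C3. Methoxymethyl should sit higher again for its inductive pull through the nearby oxygen and its size. Cyanomethyl was expected to give the highest barrier of the four as the strongest withdrawing group.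

How high are the barriers, and on what scale are they counted? What follows is electronic energy at ωB97M-V/def2-TZVP on geometries from B3LYP-D3(BJ)/def2-SVP in the gas phase wherever nothing else is named, with each barrier counted from the separated molecules. As for the sequence of the four barriers, the blind forecast that the barriers would rise in the order the methyl member, the cyclopropyl member, the methoxymethyl member and the cyanomethyl member does not hold: in rising order of the barrier in electronic energy above the separated molecules at ωB97M-V/def2-TZVP//B3LYP-D3(BJ)/def2-SVP in the gas phase: the cyanomethyl member, 19.5 kcal/mol; the methoxymethyl member, 21.2 kcal/mol, and the methyl member, 21.4 kcal/mol, and the cyclopropyl member, 22.0 kcal/mol, about the same. How wide is the spread under that ranking? The calculation finds a range of 2.5 kcal/mol between the lowest and the highest value of the barrier in electronic energy above the separated molecules at ωB97M-V/def2-TZVP//B3LYP-D3(BJ)/def2-SVP in the gas phase in the series.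

What else moves from member to member? One candidate is the reaction energy. The calculation gives a reaction energy of -52.8 kcal/mol in electronic energy between the separate, relaxed molecules of the two sides at ωB97M-V/def2-TZVP//B3LYP-D3(BJ)/def2-SVP in the gas phase for the methoxymethyl member. Beside that stands a reaction energy of -51.8 kcal/mol in electronic energy between the separate, relaxed molecules of the two sides at ωB97M-V/def2-TZVP//B3LYP-D3(BJ)/def2-SVP in the gas phase for the cyclopropyl member. Next comes a reaction energy of -55.7 kcal/mol in electronic energy between the separate, relaxed molecules of the two sides at ωB97M-V/def2-TZVP//B3LYP-D3(BJ)/def2-SVP in the gas phase for the cyanomethyl member. The remaining figure is a reaction energy of -51.4 kcal/mol in electronic energy between the separate, relaxed molecules of the two sides at ωB97M-V/def2-TZVP//B3LYP-D3(BJ)/def2-SVP in the gas phase for the methyl member.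

The saddle points need their own look, and for that the terms must be fixed. The bond orders are of Wiberg's kind, in the IAO basis, at B3LYP-D3(BJ)/def2-SVP. The transition state is early in all four members. Which distances stand at each saddle point? The optimised structures have C3-C8 at 2.28 Å and O5-C2 at 2.09 Å at the transition state of the methoxymethyl member, beside C3-C8 at 2.28 Å and O5-C2 at 2.09 Å at the transition state of the cyanomethyl member. The other two members have C3-C8 at 2.30 Å and O5-C2 at 2.07 Å at the transition state of the cyclopropyl member, beside C3-C8 at 2.30 Å and O5-C2 at 2.06 Å at the transition state of the methyl member.

Do the two new bonds share the work evenly, or does one run on alone? C3-C8 and O5-C2 are about equally far along at the transition state of the methyl member, with a synchronicity of 0.99 at the transition state of the methyl member. At the transition state of the cyanomethyl member, C3-C8 and O5-C2 are about equally far along, with a synchronicity of 0.97 at the transition state of the cyanomethyl member. C3-C8 and O5-C2 are about equally far along at the transition state of the methoxymethyl member, and at the transition state of the cyclopropyl member, C3-C8 and O5-C2 are about equally far along. These two carry a synchronicity of 0.97 at the transition state of the methoxymethyl member and a synchronicity of 0.99 at the transition state of the cyclopropyl member. Bond orders allow a check on one member. C3-C8 has covered 31% of the way to its product bond order at the transition state of the cyanomethyl member, and O5-C2 has covered 29% of the way to its product bond order.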